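Bonds to sort out in `CN[CH:9]([OH:2])[CH2:4]O.[NH:3]=[CH2:8]>>CN[CH:9]=[O:2].O[CH2:4][CH2:8][NH2:3]`: C4-C8 and N3-H2 have to be made, C4-C9 and H2-O2 have to be broken. A carbon-carbon bond forms, a hydrogen-nitrogen bond forms, a carbon-carbon bond breaks, a hydrogen-oxygen bond breaks, a carbon-oxygen single bond becomes a double bond and a carbon-nitrogen double bond becomes a single bond: this pattern the step shares with the other members of its class, steps that start from two molecules, all from a public data set, all recomputed at one level. Of a structure only the changing bonds, and which of them have an atom in common, decide on membership; 10 non-hydrogen atoms is the largest member's size.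

Now the molecules, for my own later reference. One partner, `CN[CH:9]([OH:2])[CH2:4]O`, is a two-carbon chain, C9 joined to C4. C9 carries four substituents: O2, a hydroxyl oxygen whose hydrogen is H2; the nitrogen of a methylamino group; one hydrogen; and C4. C4 is a methylene carbon that bears a hydroxyl group. The other partner, `[NH:3]=[CH2:8]`, is methanimine: C8 is a methylene carbon doubly bonded to N3, and N3 bears one hydrogen. Note for later: the oxygen on C4 carries no label, and the methyl group on nitrogen carries none either. At the saddle point the reacting atoms form a ring of six atoms, and every labelled atom is in it. On one side, C9-O2 rises to a double bond, giving `CN[CH:9]=[O:2]`, a formamide: C9 now bears O2, one hydrogen and the methylamino nitrogen, and O2 bears no hydrogen. On the other side, C8-N3 drops to a single bond, giving `O[CH2:4][CH2:8][NH2:3]`, an amino alcohol with the new C4-C8 link as its backbone: C4 bears the hydroxyl group, C8 bears N3, and N3 bears two hydrogens, the former H2 among them.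

Measured from the separated molecules, the two barriers share one level, B3LYP-D3(BJ)/def2-SVP, which also gave geometries and harmonic frequencies; each gas counts as ideal, 1 atm, 298.15 K; in this class two molecules meet at the saddle point. To reach a free energy of activation the electronic barrier is corrected for zero-point energy, for thermal enthalpy and, through minus the temperature times its change, for entropy. In free energy the barrier of this step reads 52.1 kcal/mol, in electronic energy 41.7 kcal/mol: they differ by the correction, +10.4 kcal/mol. +12.5 kcal/mol is the entropy term by itself: where two molecules moved and turned freely, one unit does so at the saddle point, and the rest has become vibration. 129 steps of the class are counted: their median correction is +11.1 kcal/mol, and four of five run from +9.9 kcal/mol to +12.4 kcal/mol; this step's correction lies inside that range. To estimate a further step of this class, add 11.1 kcal/mol to its electronic barrier and expect to be within 1.3 kcal/mol, as for at least four in five counted steps. Checked on this step itself: 52.8 kcal/mol from the rule, 52.1 kcal/mol from the calculation, a distance of 0.7 kcal/mol, inside the margin. B3LYP-D3(BJ)/def2-SVP puts this step's electronic barrier too low: on the same geometries ωB97M-V/def2-TZVP gives 55.6 kcal/mol.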